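In `FC(F)(F)c1cccc([N:3]=[N+:2]=[N-:7])c1.COC(=O)C[C:4]#[CH:6]>>COC(=O)C[c:4]1[n:7][n:2][n:3](-c2cccc(C(F)(F)F)c2)[cH:6]1`, two bonds have to be made, N3-C6 and N7-C4, and none is drawn as breaking. N3 carries the benzene ring with the trifluoromethyl group, and it binds C6, the alkyne carbon with the hydrogen. The terminal azide nitrogen N7 binds C4, the carbon that carries the methylene and, through it, the ester group. The product holds a five-membered ring.

As drawn, from left to right, this step is a 1,3-dipolar cycloaddition of an azide to an alkyne.

Where does the saddle point of this step come from? It was optimised at B3LYP-D3(BJ)/def2-SVP, as were the minima on both sides, and every other level named below is a single point on those geometries.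

How high is the barrier at the geometry's own level, and what is the reaction energy? The level is B3LYP-D3(BJ)/def2-SVP in the gas phase, the energies are given in electronic energy and a barrier is counted from the separated molecules, unless something else is named. The calculation finds a barrier that comes to 14.1 kcal/mol above the separated molecules, in electronic energy at B3LYP-D3(BJ)/def2-SVP in the gas phase. For the whole step, the same level has a reaction energy of -74.5 kcal/mol between the separate, relaxed molecules of the two sides, in electronic energy at B3LYP-D3(BJ)/def2-SVP in the gas phase.

What do these two numbers come to when the basis set alone is exchanged? On those geometries the step now has a barrier that comes to 12.7 kcal/mol above the separated molecules, in electronic energy at B3LYP-D3(BJ)/6-31G(d)//B3LYP-D3(BJ)/def2-SVP in the gas phase. Beside it stands a reaction energy of -76.3 kcal/mol between the separate, relaxed molecules of the two sides, in electronic energy at B3LYP-D3(BJ)/6-31G(d)//B3LYP-D3(BJ)/def2-SVP in the gas phase. In electronic energy in the gas phase, the change from B3LYP-D3(BJ)/def2-SVP to B3LYP-D3(BJ)/6-31G(d)//B3LYP-D3(BJ)/def2-SVP lowers the barrier, counted from the separated molecules, by 1.4 kcal/mol.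

And when the functional is exchanged while the basis set stays? On the same geometries the step has a barrier that comes to 14.1 kcal/mol above the separated molecules, in electronic energy at PBE0-D3(BJ)/def2-SVP//B3LYP-D3(BJ)/def2-SVP in the gas phase. Its partner for the whole step is a reaction energy of -83.7 kcal/mol between the separate, relaxed molecules of the two sides, in electronic energy at PBE0-D3(BJ)/def2-SVP//B3LYP-D3(BJ)/def2-SVP in the gas phase. In electronic energy in the gas phase, the change from B3LYP-D3(BJ)/def2-SVP to PBE0-D3(BJ)/def2-SVP//B3LYP-D3(BJ)/def2-SVP moves the barrier, counted from the separated molecules, by 0.0 kcal/mol: the two values count as about the same.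

Three levels remain, all with one further functional and each with its own basis set. What does the first of them, M06-2X/6-31G(d), give? Here the step has a barrier that comes to 18.5 kcal/mol above the separated molecules, in electronic energy at M06-2X/6-31G(d)//B3LYP-D3(BJ)/def2-SVP in the gas phase. The two sides of the reaction stand apart by a reaction energy of -79.7 kcal/mol between the separate, relaxed molecules of the two sides, in electronic energy at M06-2X/6-31G(d)//B3LYP-D3(BJ)/def2-SVP in the gas phase. In electronic energy in the gas phase, the change from B3LYP-D3(BJ)/def2-SVP to M06-2X/6-31G(d)//B3LYP-D3(BJ)/def2-SVP raises the barrier, counted from the separated molecules, by 4.4 kcal/mol.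

What comes out with the second basis set of this series? The saddle point now lies at a barrier that comes to 20.3 kcal/mol above the separated molecules, in electronic energy at M06-2X/6-311+G(d,p)//B3LYP-D3(BJ)/def2-SVP in the gas phase. For the whole step, on the same geometries, the calculation has a reaction energy of -73.5 kcal/mol between the separate, relaxed molecules of the two sides, in electronic energy at M06-2X/6-311+G(d,p)//B3LYP-D3(BJ)/def2-SVP in the gas phase. In electronic energy in the gas phase, the change from B3LYP-D3(BJ)/def2-SVP to M06-2X/6-311+G(d,p)//B3LYP-D3(BJ)/def2-SVP raises the barrier, counted from the separated molecules, by 6.2 kcal/mol.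

What remains for the third basis set of the series? On those geometries the step has a barrier that comes to 22.8 kcal/mol above the separated molecules, in electronic energy at M06-2X/def2-TZVP//B3LYP-D3(BJ)/def2-SVP in the gas phase. With it goes a reaction energy of -71.0 kcal/mol between the separate, relaxed molecules of the two sides, in electronic energy at M06-2X/def2-TZVP//B3LYP-D3(BJ)/def2-SVP in the gas phase. In electronic energy in the gas phase, the change from B3LYP-D3(BJ)/def2-SVP to M06-2X/def2-TZVP//B3LYP-D3(BJ)/def2-SVP raises the barrier, counted from the separated molecules, by 8.7 kcal/mol.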